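In `C[CH:9]1[C:8](=O)[O:3][CH2:6]1>>C[CH:9]=[CH2:6].O=[C:8]=[O:3]`, C9-C8 and C6-O3 have to be broken, and C9-C6 and C8-O3 have to become double bonds. In this step a carbon-carbon bond breaks, a carbon-oxygen bond breaks, a carbon-carbon single bond becomes a double bond and a carbon-oxygen single bond becomes a double bond; the steps of its class, steps that start from one molecule, taken from two public data sets and computed anew, all share this pattern of bonds between the same elements. In the steps of one class the same bonds change and the same ones share an atom; the members have at most 9 non-hydrogen atoms.

What is the starting molecule? It is `C[CH:9]1[CH2:6][O:3][C:8]1=O`, a lactone whose ring has four atoms. The ring runs from C9 through C8 and O3 to C6 and back to C9.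

What sits at those atoms? C9 carries the methyl group and one hydrogen. C8 carries the carbonyl oxygen, outside the ring. O3 is the ring oxygen, bonded to C8 and C6. C6 is a methylene carbon with two hydrogens.

Which atoms take part at the saddle point? C9, C8, O3 and C6 are the reacting atoms, and at the transition state they form a ring of four atoms.

What comes out? Two molecules: propene, `[CH2:6]=[CH:9]C`, and carbon dioxide, `O=[C:8]=[O:3]`. The new double bond of propene joins C9, which now bears the methyl group and one hydrogen, to C6, now a methylene end. In carbon dioxide C8 bears two double bonds, one to O3 and one to the carbonyl oxygen.

In this class one molecule passes through the saddle point; its barriers here are measured from the minimum at the reactant end of the path, at B3LYP-D3(BJ)/def2-SVP, gas phase, on that level's own geometries and harmonic frequencies. The zero-point energy is the vibrational energy left at absolute zero; the saddle point's share less the starting point's is added to the electronic barrier. -2.9 kcal/mol: that is the correction of this step, whose barrier is 40.7 kcal/mol in electronic energy and 37.8 kcal/mol with zero-point energy. Over 90 counted steps of the class: a median correction of -3.1 kcal/mol, -4.0 kcal/mol to -2.4 kcal/mol for four in five; this step's correction lies inside that range. For a further step of the class: its electronic barrier less 3.1 kcal/mol, margin 0.9 kcal/mol: enough in at least four of five counted steps. For this step the median correction gives 37.6 kcal/mol, the computed barrier 37.8 kcal/mol: a gap of 0.2 kcal/mol, inside the margin.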